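On seeing `C=[C:3](C)[O:1][N:6]([NH2:2])O` and its two products, `C=[C:3](C)[NH2:2]` and `[O:1]=[N:6]O`, the forecaster pictured a shift of the amino group in which the atoms C3, O1, N6 and N2 close into a ring. The drawn structures fix what must happen. The amino nitrogen N2 is bonded to N6 in the reactant and to C3 in the product, so C3-N2 forms and N6-N2 breaks. The oxygen O1 links C3 to N6 in the reactant and stays with N6 afterwards, so C3-O1 breaks. The reacting atoms make up a ring of four atoms at the transition state.

The forecaster reasoned that a ring of this size would be an unfavourable arrangement for such a shift, and it expected the barrier to suffer accordingly. Against this the forecaster argued that the bonds to be broken should be weak ones and that the departing unit should leave readily. It thought that C3 could carry partial positive charge, mistakenly counting on the help of a neighbouring alkene (C3 is itself a carbon of the only alkene, so vinylic and not allylic), and that N2 should act as a good nucleophile. The forecaster inferred that the transition state would show charge separation, and it expected this ionic character to bring the barrier down from what a purely pericyclic shift would cost. On geometry, the forecaster assumed that breaking and forming at C3 would be roughly balanced. It expected C3-O1 to be stretched past its normal length and the new C3-N2 contact to be still long. On position, the forecaster judged that the constraint of the four centres would force a roughly symmetric arrangement, and it concluded that the transition state would be central.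

The geometry comes first. In the optimised reactant, the bond to the leaving oxygen appears as C3-O1 measuring 1.39 Å at the reactant end of the path, and the saddle point has C3-O1 measuring 1.86 Å at the transition state. The forecast of 1.90 Å for C3-O1 was 0.04 Å too long, which counts as a hit. The other contact at this carbon is the one to the incoming nitrogen, and the calculation finds C3-N2 measuring 1.84 Å, to be set beside C3-N2 measuring 1.38 Å at the product end of the path. For this length, the blind forecast of 2.00 Å for C3-N2 at the transition state was 0.16 Å too long. The other bond of the ring that has to go is found as N6-N2 measuring 1.38 Å at the reactant end of the path and as N6-N2 measuring 1.45 Å at the transition state. The saddle point carries a single imaginary frequency of 600i cm-1; within that mode C3-N2 makes up 60% of the stretching of the three forming and breaking bonds in the imaginary mode, while N6-N2 makes up 2% of the stretching of the three forming and breaking bonds in the imaginary mode.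

How high does this structure lie? For what comes next, energies are given in electronic energy at ωB97M-V/def2-TZVP//B3LYP-D3(BJ)/def2-SVP in the gas phase, unless something else is named, and a barrier is counted from the minimum at the reactant end of the path. The step has a reaction energy of -32.1 kcal/mol in electronic energy between the minima at the two ends of the path at ωB97M-V/def2-TZVP//B3LYP-D3(BJ)/def2-SVP in the gas phase. The climb to the four-atom ring is computed as a barrier in electronic energy above the minimum at the reactant end of the path at ωB97M-V/def2-TZVP//B3LYP-D3(BJ)/def2-SVP in the gas phase that comes to 53.2 kcal/mol. The blind forecast of 38.0 kcal/mol for the barrier in electronic energy above the minimum at the reactant end of the path at ωB97M-V/def2-TZVP//B3LYP-D3(BJ)/def2-SVP in the gas phase was 15.2 kcal/mol too low.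

What remains is how far each bond has come at the saddle point. Here the bond orders are of Wiberg's kind, in the IAO basis and the charges are IAO charges, at B3LYP-D3(BJ)/def2-SVP. At the carbon centre C3-O1 stands at 53% of its change in bond order at the transition state, and C3-N2 stands at 45% of its change in bond order. For the link between the two nitrogen atoms, N6-N2 stands at 11% of its change in bond order, and along the path C3-O1 changes before N6-N2. Over the whole set, the three forming and breaking bonds have made 36% of their change in bond order on average at the transition state, with a synchronicity of 0.65 at the transition state. As to where on the path this saddle point stands, the blind forecast that the transition state would be central does not hold: this is an early transition state.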